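Two bonds to make in `O=Cc1ccc([C:9]#[N+:2][S-:1])cc1.Br[C:6]#[CH:3]>>O=Cc1ccc(-[c:9]2[n:2][s:1][cH:3][c:6]2Br)cc1`: C9-C6 and S1-C3. Nothing drawn breaks outright. What changes besides is the drawn order of C9-N2 and C6-C3, both triple on the left of the arrow and ring bonds on the right.

The step drawn here, read from left to right, is a 1,3-dipolar cycloaddition of a nitrile sulfide to an alkyne.

Note to self: read the partners atom by atom. In `O=Cc1ccc([C:9]#[N+:2][S-:1])cc1` the chain runs from the benzene ring through C9, triple-bonded to N2, and on to S1; N2 carries the formal plus charge, S1 the formal minus. The aldehyde group stands para to C9 on that benzene ring and takes no part in the drawn changes. In `Br[C:6]#[CH:3]` the two carbons are C6, which holds the bromine, and C3, which holds the hydrogen. Each partner brings two ends: C9 and S1 close off the three-atom chain, and C6 and C3 are the two carbons of the alkyne. C9 has to bond to C6 and S1 to C3, so the bromine ends up on the ring carbon beside C9, and the hydrogen on the ring carbon beside S1. The product `O=Cc1ccc(-[c:9]2[n:2][s:1][cH:3][c:6]2Br)cc1` holds a new ring of five members: sulfur, nitrogen and three carbons. Going round, the atoms are C9, N2, S1, C3, C6 and back to C9.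

Conventions for these notes: what follows is electronic energy at B3LYP-D3(BJ)/def2-SVP in the gas phase wherever nothing else is named, with each barrier counted from the complex of the two partners. Also, by bond order is meant the Wiberg bond order in the IAO basis.

At the start of the stretch, how far apart are C9 and C6, how far apart are S1 and C3, and where does the energy stand? 1% into the stretch of the path in which the bonds change, the electronic energy at B3LYP-D3(BJ)/def2-SVP in the gas phase stands at 10.4 kcal/mol above the complex of the two partners; C9-C6 is 2.73 Å long (bond order 0.05), S1-C3 is 2.85 Å long (0.09).

Next thing to pin down: where does the transition state lie? The transition state lies at 23% of the stretch of the path in which the bonds change. Judged by how far the bond changes have come, the transition state is early.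

And how high is that transition state? The climb comes to a barrier of 14.9 kcal/mol in electronic energy above the complex of the two partners at B3LYP-D3(BJ)/def2-SVP in the gas phase. Beside it belongs a barrier of 16.8 kcal/mol in electronic energy above the complex of the two partners at ωB97M-V/def2-TZVP//B3LYP-D3(BJ)/def2-SVP in the gas phase.

Along the path the bonds change in one stage.

The bonds to look at here are C9-C6 and S1-C3. What do they look like at the midpoint of the stretch? 50% into the stretch of the path in which the bonds change, the electronic energy at B3LYP-D3(BJ)/def2-SVP in the gas phase stands at 0.6 kcal/mol below the complex of the two partners; C9-C6 is 1.95 Å long (bond order 0.66), S1-C3 is 2.45 Å long (0.64).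

At 50% of that stretch the path is not yet at its end: the energy there lies 75.9 kcal/mol above the minimum at the product end of the path. The calculation gives a reaction energy of -76.5 kcal/mol in electronic energy between the minima at the two ends of the path at B3LYP-D3(BJ)/def2-SVP in the gas phase. This step's reaction energy is better taken from ωB97M-V/def2-TZVP, which on the same geometries gives -85.5 kcal/mol.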